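`N#C[C:8]1=[CH:6][CH:2]=[CH:5]C1.c1coc([CH:1]=[S:3])n1`

We start with the ring of six atoms in which the bonds change: C8, C6, C2, C5, C1 and S3. Let us put the step on the board: `N#C[C:8]1=[CH:6][CH:2]=[CH:5]C1.c1coc([CH:1]=[S:3])n1>>N#C[C@@:8]12C[C@@H:5]([CH:2]=[CH:6]1)[C@H:1](c1ncco1)[S:3]2`.

As drawn, from left to right, this step is a hetero-Diels-Alder reaction of a diene with a thiocarbonyl compound.

To name the players, partner A is `N#C[C:8]1=[CH:6][CH:2]=[CH:5]C1`, which bears C2, C5, C6 and C8, and partner B is `[S:3]=[CH:1]c1ncco1`, which bears C1 and S3. C8 carries the cyano group, and C1 carries the oxazole ring. A methylene carbon links C5 and C8 in the five-membered ring of partner A.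

Two bonds have to form: C5-C1 and C8-S3. In the drawing, C2-C6 rises to a double bond, C5-C2 drops to a single bond, C6-C8 drops to a single bond, and C1-S3 drops to a single bond.

What do the two new contacts look like at the saddle point? The optimised structure has 2.20 Å for C5-C1 and 2.44 Å for C8-S3 at the transition state. For comparison, the path ends with a C5-C1 distance of 1.57 Å at the product end of the path and a C8-S3 distance of 1.91 Å.

Distances are one gauge, and we now bring in a second: by bond order is meant the Wiberg bond order in the IAO basis, by charge the IAO charge, at B3LYP-D3(BJ)/def2-SVP. Which of the two new bonds has come further? Here C5-C1 has covered 39% of the way to its product bond order at the transition state, and C8-S3 has covered 41% of the way to its product bond order. C8-S3 and C5-C1 are about equally far along at the transition state. The computed path gives a synchronicity of 0.98 at the transition state. And the carbon-sulfur double bond of partner B? At this point we read a bond order of 1.40 for C1-S3 at the transition state.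

Where does this saddle point lie between the two ends? We find that the transition state is central, and the path runs in one stage.

Which partner gives electrons? Among the frontier orbitals, the gap from the HOMO of partner B to the LUMO of partner A at B3LYP-D3(BJ)/def2-SVP, 4.2 eV, is larger than the gap from the HOMO of partner A to the LUMO of partner B at B3LYP-D3(BJ)/def2-SVP, 3.7 eV. Turning to the charge itself, partner A has given up 0.16 e of charge at the transition state, and partner B has taken up 0.16 e of charge at the transition state.

Now the energies, and we fix the convention: unless the sentence names something else, read every energy as electronic energy with zero-point energy at ωB97M-V/def2-TZVP on geometries from B3LYP-D3(BJ)/def2-SVP in the gas phase and every barrier as measured from the separated molecules. This step's numbers are for its exo transition state, which lies above the endo one. How high is the pass? For this step the calculation gives an 8.4 kcal/mol barrier in electronic energy with zero-point energy above the separated molecules at ωB97M-V/def2-TZVP//B3LYP-D3(BJ)/def2-SVP in the gas phase.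

And where does the step end? It ends with a -24.1 kcal/mol reaction energy in electronic energy with zero-point energy between the separate, relaxed molecules of the two sides at ωB97M-V/def2-TZVP//B3LYP-D3(BJ)/def2-SVP in the gas phase.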